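Notes for later, on one step. The forecaster saw only the structures, the bonds that change, the level, the medium and the question, and it saw no number from the calculation. This is what lay in front of it: `O=c1o[cH:8][cH:3][cH:7][cH:9]1.C[Se][CH:6]=[CH2:4]>>C[Se][C@H:6]1[C@H:8]2OC(=O)[C@H:9]([CH:7]=[CH:3]2)[CH2:4]1`.

As drawn, from left to right, this step is a Diels-Alder reaction of a 2-pyrone with an alkene.

Partner A is `O=c1[cH:9][cH:7][cH:3][cH:8]o1`, which bears C3, C7, C8 and C9, and partner B is `[CH2:4]=[CH:6][Se]C`, which bears C4 and C6.

Reading the drawing comes before anything else. Partner A is a six-membered ring. In that ring C8 sits next to the ring oxygen, C9 sits next to the carbonyl carbon, and C3 and C7 link those two. In partner B the methylseleno group stands on C6, and C4 is the methylene end. Two bonds form, C9-C4 and C8-C6. So C6 ends up bonded to the carbon that holds the ring oxygen, and C4 ends up bonded to the carbon beside the carbonyl. C4-C6 drops to a single bond, C7-C3 rises to a double bond, and C9-C7 and C3-C8 each drop to a single bond. The carbonyl carbon keeps both of its oxygen atoms, and C6 keeps its selenium. The product is a bicyclic lactone.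

From these structures the forecaster reasoned that partner B would be the mildly electron-rich side. It reasoned that partner A would be electron-poor because of the lactone carbonyl. The forecaster concluded that partner B should supply the occupied orbital and that partner A should supply the empty one. The largest coefficients were expected on C4 and C9, and that would pair those two carbons, but this was a mistake about partner A, whose empty orbital is larger on C8 than on C9. The forecaster argued that C9-C4 would run noticeably ahead of C8-C6. C6 was thought to carry less of the donated density, and C8, in fact the stronger acceptor end, was by the same mistake thought to be the weaker. At the saddle point C9-C4 should therefore be the shorter of the two and C8-C6 the longer. For the barrier, the forecaster thought the selenium donor and the uneven geometry would pull it down relative to a bare alkene. It thought the loss of delocalization in the pyrone would push it up slightly. It judged that both new bonds would be partly made yet still clearly over their final lengths, and that the saddle point would lie centrally along the path.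

On to the calculation, geometry to begin with. The optimised saddle point has C9-C4 measuring 2.18 Å at the transition state. The forecast of 2.10 Å for C9-C4 is 0.08 Å shorter than the calculated value and counts as a hit. The other new bond shows C8-C6 measuring 2.19 Å. The forecast of 2.35 Å for C8-C6 is 0.16 Å longer than the calculated value. For scale, the path ends with C9-C4 measuring 1.56 Å at the product end of the path and C8-C6 measuring 1.55 Å.

A second gauge comes next. By bond order is meant the Wiberg bond order in the IAO basis, by charge the IAO charge, at B3LYP-D3(BJ)/def2-SVP. The two forming bonds carry C9-C4 with a bond order of 0.41 at the transition state and C8-C6 with a bond order of 0.39. Within the ring of partner A, the bonds in question stand with C7-C3 with a bond order of 1.49, C9-C7 with a bond order of 1.33 and C3-C8 with a bond order of 1.35. The old double bond of partner B stands with C4-C6 with a bond order of 1.45. Set against the two ends of the path, C9-C4 stands at 42% of its change in bond order, and C8-C6 stands at 40% of its change in bond order. On average the two forming bonds stand at 41% of their change in bond order, and the structure has a synchronicity of 0.97 at the transition state. The blind forecast that the transition state would be central holds: this is a central transition state. As for the course of the path, the path has a single stage, and along the path C9-C4 and C8-C6 change together. The two bonds are thus more nearly in step than in the forecast, which had C9-C4 noticeably ahead.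

Now the electrons between the partners. The orbital energies include the HOMO of partner B at -5.7 eV at B3LYP-D3(BJ)/def2-SVP and the LUMO of partner A at -1.9 eV at B3LYP-D3(BJ)/def2-SVP. The gap from the HOMO of partner A to the LUMO of partner B at B3LYP-D3(BJ)/def2-SVP, 6.9 eV, is larger than the gap from the HOMO of partner B to the LUMO of partner A at B3LYP-D3(BJ)/def2-SVP, 3.8 eV. On charge, partner B has given up 0.05 e of charge at the transition state, and partner A has taken up 0.05 e of charge at the transition state.

Then the energy. Energies are given in electronic energy at ωB97M-V/def2-TZVP//B3LYP-D3(BJ)/def2-SVP in the gas phase and a barrier is counted from the separated molecules, unless something else is named. Bending the partners into their saddle-point shapes has a price: the electronic distortion energy of partner A at B3LYP-D3(BJ)/def2-SVP in the gas phase, 23.2 kcal/mol, is larger than that of partner B, 13.0 kcal/mol. The 23.2 kcal/mol of electronic energy to distort partner A, the 13.0 kcal/mol of electronic energy to distort partner B and the electronic interaction energy of -19.1 kcal/mol between them add up to the barrier of 17.1 kcal/mol in electronic energy above the separated molecules at B3LYP-D3(BJ)/def2-SVP in the gas phase. The step as a whole comes with a -30.2 kcal/mol reaction energy at ωB97M-V/def2-TZVP//B3LYP-D3(BJ)/def2-SVP in the gas phase, in electronic energy, between the separate, relaxed molecules of the two sides.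

Last comes the climb. With the saddle point and the minima on both sides kept as optimised at B3LYP-D3(BJ)/def2-SVP, the barrier in electronic energy above the separated molecules in the gas phase comes to 17.1 kcal/mol at B3LYP-D3(BJ)/def2-SVP, 27.6 kcal/mol at B3LYP/6-31G(d), 17.6 kcal/mol at M06-2X/6-31G(d), 21.0 kcal/mol at ωB97X-D/def2-SVP and 21.8 kcal/mol at ωB97M-V/def2-TZVP. The blind forecast of 22.0 kcal/mol for the barrier in electronic energy above the separated molecules at ωB97M-V/def2-TZVP//B3LYP-D3(BJ)/def2-SVP in the gas phase lies 0.2 kcal/mol over the calculated value and counts as a hit.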